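In `O=[C:9]=[C:8](F)F.Fc1cc(F)cc(C[C:6]#[CH:1])c1>>O=[C:9]1[C:8](F)(F)[CH:1]=[C:6]1Cc1cc(F)cc(F)c1` two bonds have to be made, C8-C1 and C9-C6, and no bond has to be broken. The step drawn here, read from left to right, is a [2+2] cycloaddition of a ketene with an alkyne to a cyclobutenone. The ketene is a chain of three heavy atoms, oxygen, C9 and C8, joined by two double bonds. C9 is the central atom of that chain and bears no further substituent. C8 is its terminal carbon and bears two fluorine atoms. The alkyne is terminal: C1 bears a hydrogen atom, and C6 bears a methylene group that links the triple bond to a benzene ring. That ring carries fluorine atoms at both positions meta to the methylene group, and none of its atoms is labelled. The new bonds pair the fluorine-bearing carbon C8 with the hydrogen-bearing alkyne carbon C1, and the central ketene carbon C9 with the methylene-bearing alkyne carbon C6. C8-C9 drops to a single bond, and C6-C1, triple in the alkyne, is double in the product. The new ring is four-membered, with C9 now a carbonyl carbon bonded to C8 and C6, and C8 a saturated carbon bonded to two fluorine atoms, C9 and C1. Gas phase, electronic energies, barriers from the separated molecules; the geometries come from B3LYP-D3(BJ)/def2-SVP. At B3LYP/def2-SVP this step's barrier is 10.0 kcal/mol, at B3LYP-D3(BJ)/def2-SVP 2.7 kcal/mol: a move by -7.3 kcal/mol. The median move among 102 steps of its class computed alike is -6.8 kcal/mol; the middle eight tenths reach from -9.3 kcal/mol to -4.7 kcal/mol: this step lies inside that span. The barrier at B3LYP-D3(BJ)/def2-SVP of a next step computed alike is estimated by its barrier at B3LYP/def2-SVP with the class's median added, give or take 2.5 kcal/mol: in eight of ten cases or more a counted step stayed within the allowance. Left as they are, this step's two barriers are 7.3 kcal/mol apart; the sum with the median is 3.2 kcal/mol, 0.5 kcal/mol the distance left: within the allowance. This step is not among the 102 steps counted.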